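The acetyl member, as drawn: `CC(=O)[N-:5]/[N+:4](C)=[N:2]/C.FC(F)[C:8]#[CH:7]>>CC(=O)[N:5]1[N:4](C)[N:2](C)[CH:7]=[C:8]1C(F)F`

The trifluoroacetyl member, as drawn: `C/[N:2]=[N+:4](\C)[N-:5]C(=O)C(F)(F)F.FC(F)[C:8]#[CH:7]>>C[N:2]1[N:4](C)[N:5](C(=O)C(F)(F)F)[C:8](C(F)F)=[CH:7]1`

The two reactions shown share their class: either one, taken from left to right as drawn, is a 1,3-dipolar cycloaddition of an azimine to an alkyne.

Same in both: the alkyne partner, with a hydrogen on C7 and a difluoromethyl group on C8, and the azimine chain N2, N4, N5, with a methyl group on N2 and another on N4. Each left-hand side is two separate molecules. Each right-hand side is one molecule, built around a five-membered ring running N2, N4, N5, C8, C7. The right-hand side has two bonds that the left-hand side lacks: N2-C7 forms and N5-C8 forms. N2-N4, drawn double in the azimine, drops to a single bond. C7-C8 is drawn triple in the alkyne and double in the ring. No link between two atoms is gone outright. The formal charges are gone: plus on N4 and minus on N5 on the left-hand side, none on the right-hand side.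

The one change from member to member is the group on N5: acetyl in the acetyl member, trifluoroacetyl in the trifluoroacetyl member. On the left-hand side it sits on N5, the end of the chain. On the right-hand side it sits on N5 as a ring atom, and N5 carries the new bond to C8. So the group stands directly on an atom whose bonds change. The part that differs does not: the carbonyl carbon is bonded to N5, and behind that carbon stands a methyl group in the acetyl member and a trifluoromethyl group in the trifluoroacetyl member.

Right-hand side less left-hand side, taken between the separate, relaxed molecules of the two sides: that is either member's reaction energy; what is compared throughout is the electronic reaction energy in the gas phase; a difference of 1.0 kcal/mol or less is too close to call; above that, the lower reaction energy is the more negative or less positive one; structures are not part of the comparison: reactants and products are those optimised at B3LYP-D3(BJ)/def2-SVP for both levels.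

The acetyl member's reaction energy at B3LYP-D3(BJ)/def2-SVP amounts to -72.2 kcal/mol, the trifluoroacetyl member's to -69.6 kcal/mol, so that the acetyl member lies 2.6 kcal/mol lower.

Taken at B3LYP-D3(BJ)/def2-TZVP, the reaction energy is -61.4 kcal/mol in the acetyl member's case and -57.5 kcal/mol in the trifluoroacetyl member's: the acetyl member is lower in reaction energy by 3.9 kcal/mol.

Subtracting the acetyl member's reaction energy from the trifluoroacetyl member's gives the energy of a formal exchange: the trifluoroacetyl member's reaction forwards, the acetyl member's backwards.

The acetyl member's reaction energy shifts by +10.8 kcal/mol between B3LYP-D3(BJ)/def2-SVP and B3LYP-D3(BJ)/def2-TZVP; the trifluoroacetyl member's shifts by +12.1 kcal/mol; the difference between the two changes by 1.3 kcal/mol, from +2.6 kcal/mol to +3.9 kcal/mol.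

For 570 pairs from 377 reactions of the class, the median sizes are 9.5 kcal/mol for the shift of a reaction energy and 1.1 kcal/mol for the change of a difference; in eight pairs out of ten the change stays at 1.8 kcal/mol or less; ranking is possible at B3LYP-D3(BJ)/def2-SVP for 447 pairs: at B3LYP-D3(BJ)/def2-TZVP the ranking comes out the same in 411, opposite in none, too close to call in 36; this pair is part of that count.

If a further pair from the class is to be judged, the difference at B3LYP-D3(BJ)/def2-SVP is kept as the estimate at B3LYP-D3(BJ)/def2-TZVP, with 1.8 kcal/mol either way covering eight cases out of ten; the lower member stays the lower in 411 of 447 pairs that can be ranked; single reaction energies are shifted at least twice as much, 9.5 kcal/mol against 1.1 kcal/mol in the median; whether either level is right in itself, these counts do not say.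

In this pair the difference changes by 1.3 kcal/mol, within the rule's 1.8 kcal/mol; the acetyl member stays the lower member, at B3LYP-D3(BJ)/def2-SVP and at B3LYP-D3(BJ)/def2-TZVP.

How often such an estimate holds was counted on some computed cases of the class; for further cases it may hold less often.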